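Start with what sits on the reacting atoms in `Clc1ccc([C:9]#[N+:5][S-:8])cc1.C1CC1[C:3]#[CH:7]>>Clc1ccc(-[c:9]2[n:5][s:8][c:3](C3CC3)[cH:7]2)cc1`: C9 carries a para-chlorophenyl group, C3 carries a cyclopropyl group, and C7 carries one hydrogen. As drawn, from left to right, this step is a 1,3-dipolar cycloaddition of a nitrile sulfide to an alkyne.

What is each molecule on the left? The first is a chain of three atoms, C9, N5 and S8, with a triple bond between C9 and N5, a formal plus charge on N5 and a formal minus charge on S8. The second is a terminal alkyne, with C7 as its end carbon and a triple bond between C7 and C3.

And on the right? You have one molecule with no formal charges, built on a five-membered ring of C9, N5, S8, C3 and C7. That ring is an isothiazole.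

Which bonds are new? There are two. C9-C7 forms, joining the carbon that bears the para-chlorophenyl group to the alkyne carbon that bears hydrogen. S8-C3 forms, joining the sulfur to the alkyne carbon that bears the cyclopropyl group.

Which bonds are gone? As drawn, none breaks. C9 and N5 are bonded on both sides, and so are C7 and C3, each pair as a triple bond on the left and as a ring bond on the right.

What lies between C9 and C3 in the product? On one side of the ring you find C7 alone, and on the other you find N5 and S8.

The comparison is of electronic energies in the gas phase; by reaction energy is meant the difference between the separate, relaxed molecules of the two sides; the geometries come from B3LYP-D3(BJ)/def2-SVP and stay the same at both levels. At B3LYP-D3(BJ)/def2-SVP this step's reaction energy is -80.7 kcal/mol; at ωB97M-V/def2-TZVP it is -87.2 kcal/mol: the reaction energy shifts by -6.5 kcal/mol. In this class, with 396 steps counted, the shift has its median at -6.5 kcal/mol; -8.3 kcal/mol to -4.7 kcal/mol holds eight of ten; among those counted, this step lies inside that span. As to a further step of the class, the estimate of the reaction energy at ωB97M-V/def2-TZVP is the value at B3LYP-D3(BJ)/def2-SVP less 6.5 kcal/mol, allowing 1.8 kcal/mol (how far the span above reaches from its median); it is the shift's spread that the margin measures: how near either level comes to the true value is another matter. Worked on this step, -80.7 kcal/mol less 6.5 kcal/mol makes -87.2 kcal/mol: the value at ωB97M-V/def2-TZVP, to the tenth.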